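At the reactant end of the path, no bond has started to change, and the two partners are the molecules as drawn. One is the sulfine `COc1ccc(/C(C)=[S+]/[O-])cc1`, and the other is the alkyne `C#CC(F)(F)F`. The full scheme, with the reacting atoms labelled, is `COc1ccc(/[C:8](C)=[S+:7]/[O-:6])cc1.FC(F)(F)[C:2]#[CH:3]>>COc1ccc([C@:8]2(C)[S:7][O:6][CH:3]=[C:2]2C(F)(F)F)cc1`. As drawn, from left to right, this step is a 1,3-dipolar cycloaddition of a sulfine (a thiocarbonyl oxide) to an alkyne.

In the sulfine, C8 and S7 are joined by the carbon-sulfur double bond. Besides S7, C8 carries two groups: a methyl group and a benzene ring, and that ring holds a methoxy group para to C8. S7 is drawn with a formal positive charge and is bonded to O6, which is drawn with a formal negative charge. S7 and O6 bear no other groups. In the alkyne, C2 and C3 are the two carbons of the triple bond. C2 carries the trifluoromethyl group, and C3 is the terminal carbon and carries a hydrogen atom.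

Two bonds form in this step. C8-C2 forms between the sulfine carbon and the alkyne carbon that holds the trifluoromethyl group. O6-C3 forms between the sulfine oxygen and the alkyne carbon that holds the hydrogen atom. In the same step, C8-S7 drops to a single bond, and C2-C3 drops from a triple to a double bond. S7-O6 is drawn single on both sides of the arrow, and the formal charges on S7 and O6 are absent from the product as drawn.

The product is one neutral molecule whose ring runs through C8, S7, O6, C3 and C2 and back to C8. In it, C8 has four different neighbours: the methyl group, the methoxy-bearing benzene ring, S7 and C2. It is drawn with one defined configuration. C2 keeps the trifluoromethyl group, C3 keeps its hydrogen atom, and the double bond of the ring joins these two carbons.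

Between the two ends lies the saddle point, where the reacting atoms form a ring of five atoms. How far have C8-C2 and O6-C3 come at that point, and where does this step stand among its like?

At B3LYP-D3(BJ)/def2-SVP in the gas phase: electronic energies, counted from the complex of the two partners; a bond's progress is the share made of its change in Wiberg bond order between the path's two ends. The step has a barrier of 15.7 kcal/mol and a reaction energy of -54.2 kcal/mol. At the saddle point C8-C2 measures 2.42 Å (bond order 0.23) and O6-C3 measures 1.97 Å (bond order 0.38). The 405 steps of its class, computed alike, have a median of 30% for how far the two forming bonds have come at the saddle point, and eight of ten lie between 28% and 31%; here it is 28% on the mean: this step lies at the lower edge of that span, within a point of its end. These steps split at their median reaction energy, -57.5 kcal/mol: the more downhill half has its saddle points at a median of 29%, the other half at 30%: within a point of each other: in this class the two halves do not part; this step is of the less downhill half. Three classes computed alike, in the order of their median reaction energies, each with that median and with the median of how far the bonds have come at its saddle points: this step's class, 405 steps: -57.5 kcal/mol, 30%; a Wolff rearrangement, 90 steps: -23.2 kcal/mol, 40%; a retro-Diels-Alder loss of an alkyne from a 7-oxanorbornadiene to a furan, 90 steps: +11.2 kcal/mol, 60%. A next step of this step's class has 2 points to allow for around the class's median: eight of ten or more of its steps keep within that. The def2-SVP basis is too small for the bonds of oxidised sulfur. On the same geometries the more reliable ωB97M-V/def2-TZVP gives this step a barrier of 23.0 kcal/mol and a reaction energy of -47.3 kcal/mol. At ωB97M-V/def2-TZVP the median reaction energy for this step's class would be about -50 kcal/mol in place of -57.5 kcal/mol. At ωB97M-V/def2-TZVP the median reaction energy for the Wolff rearrangement would be about -33 kcal/mol in place of -23.2 kcal/mol.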